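`CC[N-:2]/[N+:7](C)=[N:6]/C.COC(=O)[CH:9]=[CH2:1]`

Groups at the reacting atoms, straight off the drawing: an ethyl group on N2, a methyl group on N7, another methyl group on N6, a methoxycarbonyl group on C9, and C1 a bare methylene end: `CC[N-:2]/[N+:7](C)=[N:6]/C.COC(=O)[CH:9]=[CH2:1]>>CC[N:2]1[N:7](C)[N:6](C)[C@@H:9](C(=O)OC)[CH2:1]1`. The step drawn here, read from left to right, is a 1,3-dipolar cycloaddition of an azimine to an alkene.

The left side holds two molecules. The azimine `CC[N-:2]/[N+:7](C)=[N:6]/C` is a chain of three nitrogens, N2, N7 and N6, drawn with a formal negative charge on N2, a formal positive charge on N7 and a double bond from N7 to N6. Its partner `[CH2:1]=[CH:9]C(=O)OC` is methyl acrylate, with its alkene between C9 and C1. The right side holds one molecule, `CC[N:2]1[CH2:1][C@H:9](C(=O)OC)[N:6](C)[N:7]1C`: a saturated ring of five atoms, in which the three nitrogens stay in a row and C9 and C1 bridge the two ends of that row. It is drawn with no formal charges. Two bonds form: N6-C9 and N2-C1. N6-N7 drops to a single bond, and C9-C1 drops to a single bond, so neither of those atom pairs comes apart, and what is gone from the drawing is the two double bonds. C9 is a stereocentre in the product, drawn as one configuration.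

Energies, geometries and harmonic frequencies alike come from B3LYP-D3(BJ)/def2-SVP, gas phase; the class is one in which two molecules become one; for both reaction energies the reactant side's energy is taken off the product side's: a difference between the separate, relaxed molecules of the two sides. This step's reaction energy is -28.6 kcal/mol in electronic energy and -24.4 kcal/mol with zero-point energy: a correction of +4.2 kcal/mol. Joining two molecules into one turns part of their free motion into vibrations; each vibration holds zero-point energy even at absolute zero, and the product side carries more of that energy. Over 22,029 computed steps of every class in which two molecules become one (up to 28 non-hydrogen atoms), the median correction is +4.5 kcal/mol, four in five from +3.4 kcal/mol to +5.6 kcal/mol; for a step whose class is not counted, that gives: electronic reaction energy plus 4.5 kcal/mol, margin 1.1 kcal/mol. That count is mostly of cycloadditions, though, and a whole class of any kind can lie outside its margin. Counting this class alone, 232 steps give a median correction of +4.6 kcal/mol, four in five between +4.2 kcal/mol and +5.1 kcal/mol; this step lies at the lower end of that range. The finer rule puts the reaction energy with zero-point energy of a further step of the class at its electronic reaction energy plus 4.6 kcal/mol, margin 0.5 kcal/mol (how far that range reaches from its median); it is the correction's spread that the margin measures: how accurate the reaction energy is at this level is another matter. The coarser rule, worked on this step, gives -24.1 kcal/mol where the calculation has -24.4 kcal/mol: 0.3 kcal/mol apart, inside the coarser rule's margin of 1.1 kcal/mol. The class's rule, worked likewise: -28.6 kcal/mol plus 4.6 kcal/mol gives -24.0 kcal/mol, 0.4 kcal/mol from the computed -24.4 kcal/mol, inside the class's margin of 0.5 kcal/mol; of the two the rule by the count of molecules lands nearer.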